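A ring of five atoms carries the change in `CC(=O)[CH:3]=[N+:4]=[N-:2].C/[CH:9]=[N:7]/c1ccc(Cl)cc1>>CC(=O)[C@H:3]1[N:4]=[N:2][N:7](c2ccc(Cl)cc2)[C@H:9]1C`: C3, N4 and N2 come from the diazo compound, N7 and C9 from the imine. The step drawn here, read from left to right, is a 1,3-dipolar cycloaddition of a diazo compound to an imine. C3 bears the acetyl group and one hydrogen and is joined by a double bond to N4, the central nitrogen of the diazo unit, and N2 is its terminal nitrogen. In the imine, C9 bears the methyl group and one hydrogen, and N7 bears the chlorophenyl ring, with the chlorine para to the ring carbon bonded to N7. Two bonds form, C3-C9 and N2-N7, and the five atoms close into a ring of three nitrogens in a row and two carbons. C3-N4 drops to a single bond, and so does C9-N7. N4 and N2 are drawn with a double bond on both sides of the arrow. The acetyl group stays on C3, the methyl group on C9 and the aryl ring on N7, and C3 and C9 are drawn as stereocentres in the product, each with one hydrogen.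

What follows is electronic energy at B3LYP-D3(BJ)/def2-SVP in the gas phase, with each barrier counted from the complex of the two partners, wherever nothing else is named. The bond orders are of Wiberg's kind, in the IAO basis. The path runs in one stage. In the calculation the transition state is s-trans: the carbonyl group on C3 has its oxygen on the side of its bond to C3 away from the double bond C3-N4. How high does this transition state stand? The calculation gives a barrier of 28.9 kcal/mol in electronic energy above the complex of the two partners at B3LYP-D3(BJ)/def2-SVP in the gas phase, beside a barrier of 29.4 kcal/mol in electronic energy above the complex of the two partners at ωB97M-V/def2-TZVP//B3LYP-D3(BJ)/def2-SVP in the gas phase. Where does the transition state lie? 23% of the stretch of the path in which the bonds change lies before the transition state. Early or late is judged here by the bond orders: on average the two forming bonds have come 38% of their way at the transition state (early under 40%, late over 60%), which makes it early; the place on the way, in per cent of the stretch, is a second measure. How long are C3-C9 and N2-N7 in the region of the transition state? 25% into the stretch of the path in which the bonds change, the electronic energy at B3LYP-D3(BJ)/def2-SVP in the gas phase stands at 28.5 kcal/mol above the complex of the two partners; C3-C9 is 1.93 Å long (bond order 0.57), N2-N7 is 2.23 Å long (0.32). How long are C3-C9 and N2-N7 at the close of the stretch in which the bonds change? 100% into that stretch the energy stands at 4.4 kcal/mol; C3-C9 is 1.53 Å long (bond order 0.97), N2-N7 is 1.42 Å long (1.05). The path goes on beyond the point at 100% of that stretch: the energy there is still 12.5 kcal/mol above the minimum at the product end of the path. The step has a reaction energy that comes to -8.1 kcal/mol in electronic energy between the minima at the two ends of the path at B3LYP-D3(BJ)/def2-SVP in the gas phase.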